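How high is the barrier for `CC(=O)[C:5]1=[CH:8]C(=O)C=CC1=O.C[C:10](=[O:2])[O:7][OH:3]>>CC(=O)[C@:5]12C(=O)C=CC(=O)[C@H:8]1[O:3]2.C[C:10]([OH:2])=[O:7]`, and what does its transition state look like?

On seeing the structures, the forecaster thought that the double bond C5-C8 would be a poor nucleophile for the peroxide oxygen O3. It reasoned that the two ring carbonyls and the acetyl group would all drain electron density from that bond.

Let us take the drawing slowly before going on with that thought. The step drawn here, read from left to right, is an epoxidation of an alkene by a peracid (the Prilezhaev reaction). Partner A is `CC(=O)[C:5]1=[CH:8]C(=O)C=CC1=O`, which bears C5 and C8, and partner B is `C[C:10](=[O:2])[O:7][OH:3]`, which bears H3, O2, O3, O7 and C10. Partner A is built on a six-membered ring with two ring carbonyls. The double bond C5-C8 lies between those carbonyls, and the ring holds a second double bond that stays untouched. C8 carries a hydrogen. C5 carries the acetyl group and has no hydrogen. In partner B, C10 bears the methyl group and O2 as its carbonyl oxygen, and it is joined through O7 to O3, which carries H3. Now read across the arrow. C5-O3 and C8-O3 form, so a ring closes across the former double bond. O3-O7 breaks, O3-H3 breaks and H3-O2 forms, so the hydrogen moves over to the carbonyl oxygen of the departing acid. C5-C8 drops to a single bond, O7-C10 rises to a double bond and C10-O2 drops to a single bond.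

With that drawing in view, the forecaster reasoned that the poor nucleophile should raise the barrier above that of a simple alkene. It also reasoned that O3 should lean toward C8, the unsubstituted carbon, and that the bond to C5 would trail. The forecaster argued that a deactivated double bond would shift the transition state toward product. It judged that the strong exothermicity of epoxidation would keep the saddle point from being truly late. The forecaster concluded that the transition state would be central. It inferred a C8-O3 distance to suit that central position. It expected the proton to be partway across to O2 and still nearer O3.

Now to the calculation, taking the energies before the geometry. Unless something else is named, barriers are counted from the complex of the two partners and given in electronic energy, in the gas phase, at M06-2X/def2-TZVP//B3LYP-D3(BJ)/def2-SVP. Begin with the overall energy of the step: the path spans a reaction energy of -46.0 kcal/mol at M06-2X/def2-TZVP//B3LYP-D3(BJ)/def2-SVP in the gas phase, in electronic energy, between the minima at the two ends of the path. The climb to the saddle point comes out as a barrier of 40.8 kcal/mol at M06-2X/def2-TZVP//B3LYP-D3(BJ)/def2-SVP in the gas phase, in electronic energy, above the complex of the two partners. The blind forecast of 23.0 kcal/mol for the barrier in electronic energy above the complex of the two partners at M06-2X/def2-TZVP//B3LYP-D3(BJ)/def2-SVP in the gas phase turned out 17.8 kcal/mol too low.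

The two molecules also pay for their change of shape at the saddle point. The electronic distortion energy of partner B at B3LYP-D3(BJ)/def2-SVP in the gas phase, 22.6 kcal/mol, is larger than that of partner A, 4.4 kcal/mol. Against that stands an electronic interaction energy of -10.8 kcal/mol between the two distorted partners at the transition state at B3LYP-D3(BJ)/def2-SVP in the gas phase.

Now look at the geometry of that saddle point, beginning with the carbon that carries the hydrogen. The optimised structure has a C8-O3 distance of 1.78 Å at the transition state. The forecast of 2.02 Å for C8-O3 turned out 0.24 Å too long.

Turn now to the other carbon of the double bond. C8-O3 at the transition state, 1.78 Å, is shorter than C5-O3, 2.24 Å.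

Then comes the proton, seen from the oxygen that receives it. On that side stands an H3-O2 distance of 1.58 Å at the transition state. The forecast of 1.42 Å for H3-O2 turned out 0.16 Å too short.

The bonds that break deserve the same care. At the start of the path the two bonds on O3 appear with an O3-H3 distance of 0.99 Å at the reactant end of the path and an O3-O7 distance of 1.43 Å. The saddle point has an O3-H3 distance of 1.03 Å at the transition state and an O3-O7 distance of 1.79 Å.

Lengths alone leave one question open, and answering it takes a definition. By bond order is meant the Wiberg bond order in the IAO basis, by charge the IAO charge, at B3LYP-D3(BJ)/def2-SVP. With that in hand, we can ask how far each bond has come. For the two bonds to carbon, C8-O3 stands at 53% of its change in bond order at the transition state, and C5-O3 stands at 25% of its change in bond order. Along the path C8-O3 changes before C5-O3. For the peroxide bond, O3-O7 stands at 44% of its change in bond order at the transition state. For the proton, H3-O2 stands at 14% of its change in bond order, and O3-H3 stands at 14% of its change in bond order. Along the path H3-O2 and O3-H3 change together. As for the shape of the path, along the path the bonds change in one stage. On average the several forming and breaking bonds stand at 30% of their change in bond order at the transition state. The blind forecast that the transition state would be central does not hold: the saddle point is early. With the geometries unchanged, a better level, ωB97M-V/def2-TZVP, gives this step a barrier of 37.4 kcal/mol.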